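`C/[N+:3]([CH2-:4])=[CH:5]/[C:7](C)=O.CC[C:8]#[C:2]C>>CC[C:8]1=[C:2](C)[CH2:4][N:3](C)[C@H:5]1[C:7](C)=O`

`C/[N+:3]([CH2-:4])=[CH:5]/[C:7](C)=[O:9].CO[C:8]#[C:2]C>>CO[C:8]1=[C:2](C)[CH2:4][N:3](C)[C@@H:5]1[C:7](C)=[O:9]`

Each of the two reactions drawn here, read from left to right, is a 1,3-dipolar cycloaddition of an azomethine ylide to an alkyne.

Both reactions start from the same azomethine ylide, and in both the same two bonds form. The ylide is a chain of three atoms, C4, N3 and C5. C4 is a methylene end with a formal negative charge, N3 carries a methyl group and a formal positive charge and is double-bonded to C5, and C5 bears a hydrogen and an acetyl group attached through C7. The partner in each case is an internal alkyne with C8 and C2 as its triple-bonded carbons, and C2 bears a methyl group. The bond C5-C8 forms and the bond C4-C2 forms; no bond breaks as drawn. C8-C2 is a triple bond in the alkyne and a double bond in the product; N3-C5 is a double bond in the ylide and a single bond in the product. The one group that is changed stands directly on C8, an atom that gains a bond: the ethyl member has an ethyl group there, attached through carbon, and the methoxy member a methoxy group, attached through oxygen. Each product is a five-membered ring of four carbons and one nitrogen, with one carbon-carbon double bond in the ring. The acetyl group stays on C5.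

The energies at both levels rest on the geometries optimised at B3LYP-D3(BJ)/def2-SVP; the two barriers have the same kind of zero: the separated molecules; the barriers are given in electronic energy, in the gas phase; no lower barrier is named where the two lie within 1.0 kcal/mol. The barriers at B3LYP/def2-SVP are 15.6 kcal/mol for the ethyl member and 12.7 kcal/mol for the methoxy member: the methoxy member has the lower barrier, by 2.9 kcal/mol. At B3LYP-D3(BJ)/def2-SVP, the ethyl member has a barrier of 5.7 kcal/mol and the methoxy member one of 3.7 kcal/mol; the gap is 2.0 kcal/mol, and the lower barrier is the methoxy member's. Going from B3LYP/def2-SVP to B3LYP-D3(BJ)/def2-SVP, the barrier of the ethyl member moves by -9.9 kcal/mol, that of the methoxy member by -9.0 kcal/mol; the gap, the methoxy member's barrier less the ethyl member's, goes from -2.9 kcal/mol to -2.0 kcal/mol: a move of 0.9 kcal/mol. Across 32 counted pairs of 41 reactions in this class, a single barrier moves by a median of 8.4 kcal/mol, the gap of a pair by a median of 0.4 kcal/mol, signs left aside; eight of ten gaps stay within 1.1 kcal/mol; of the 21 pairs with a called gap at B3LYP/def2-SVP the order is the same at B3LYP-D3(BJ)/def2-SVP for 16, the other way round for none and too close to call for 5; the class's count takes in this pair too. Turning to a further pair of the class, carry the gap over from B3LYP/def2-SVP to B3LYP-D3(BJ)/def2-SVP unchanged and allow 1.1 kcal/mol, which covers eight cases of ten; a barrier by itself moves by 8.4 kcal/mol in the median, at least twice as far as a gap (0.4 kcal/mol); these numbers leave aside how near either level comes to the truth. Here the gap moves by 0.9 kcal/mol, which is within the allowance of 1.1 kcal/mol; the methoxy member has the lower barrier at B3LYP/def2-SVP and at B3LYP-D3(BJ)/def2-SVP alike: the order holds.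

How often such an estimate holds was counted on some computed cases of the class; for further cases it may hold less often.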